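`FC(F)(c1nn2c(n1)NC=C([C@H:1]2c1c(c(O)c(cc1)O)O)[N+](=O)[O-])F.c12C(=O)[N:6]([O:7])C(c2cccc1)=O`

On C1 of the substrate stand four groups: H1, a trihydroxyphenyl ring, a nitrogen of the triazole ring, and the alkene carbon that bears the nitro group. The fused pair of rings consists of a five-membered triazole with a trifluoromethyl group and a six-membered ring holding the nitro group. In the phthalimide oxyl, O7 stands on N6, and N6 lies between two carbonyl groups. As drawn, O7 is the radical centre of this partner. The reaction as drawn is `FC(F)(c1nn2c(n1)NC=C([C@H:1]2c1c(c(O)c(cc1)O)O)[N+](=O)[O-])F.c12C(=O)[N:6]([O:7])C(c2cccc1)=O>>c1(c(c(c(O)cc1)O)O)[C:1]1C([N+](=O)[O-])=CNc2n1nc(n2)C(F)(F)F.c1c2C([N:6]([OH:7])C(=O)c2ccc1)=O`. H1 changes partners: the C1-H1 bond breaks and the H1-O7 bond forms. As drawn, the step is a hydrogen atom transfer to the phthalimide N-oxyl radical. In the products, C1 is the radical carbon and O7 carries the former H1.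

Two questions arise from these drawings. How far does H1 stand from C1 and from O7 at the transition state? And does N6-O7, drawn as a single bond on both sides, keep its length? For the first question, the substrate has C1-H1 of length 1.09 Å at the reactant end of the path. The saddle point shows H1-O7 at 1.24 Å and C1-H1 at 1.30 Å. The hydroxylated phthalimide product has an H1-O7 length of 0.98 Å at the product end of the path. For the second, the calculation gives the oxyl an N6-O7 distance of 1.25 Å at the reactant end, the saddle point an N6-O7 distance of 1.33 Å in the transition structure, and the hydroxylated product an N6-O7 distance of 1.37 Å in the path's last minimum.

What remains is the energy: how high does the barrier lie, and where do the products lie? For these heights, the scale is gas-phase free energy (low modes treated after Grimme, 1 atm and 298 K), from the partners' complex. The source of both energies and geometries is OrbMol v2, a neural network potential. The potential was built to copy ωB97M-V with def2-TZVPD. A small network taught on like steps at the potential's target DFT level adjusted the electronic energies and left the geometries unchanged. The transfer of H1 to O7 has an 18.0 kcal/mol barrier. The step as a whole carries a 4.3 kcal/mol reaction energy from one end of the path to the other, with the products still together as one complex. The start is one located arrangement of the partners, in one conformer, which need not be the lowest. Not drawn is a hydrogen bond at the end, from the former H1 to a nitro oxygen (three bonds from C1). Not drawn is a hydrogen bond at the transition state and at the end, from a hydroxyl hydrogen that stays on its atom to O7. The thermal terms were taken from the potential without the correction.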